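`N#CC1=CC(=O)[CH:5]=[CH:3]C1=O.C[C:2](=[O:1])[O:6][OH:10]>>N#CC1=CC(=O)[C@H:5]2[C@@H:3](C1=O)[O:10]2.C[C:2]([OH:1])=[O:6]`

`N#CC1=CC(=O)[CH:5]=[CH:3]C1=O.FC(F)(F)[C:2](=[O:1])[O:6][OH:10]>>N#CC1=CC(=O)[C@H:5]2[C@@H:3](C1=O)[O:10]2.FC(F)(F)[C:2]([OH:1])=[O:6]`

Read from left to right, both reactions drawn here are of one class: each is an epoxidation of an alkene by a peracid (the Prilezhaev reaction).

The alkene partner is the same in the methyl member and the trifluoromethyl member: a para-benzoquinone bearing a cyano group, whose six-membered carbon ring carries two carbonyl groups and two carbon-carbon double bonds. The double bond between C5 and C3 is the one that reacts; the ring double bond that carries the cyano group is drawn unchanged in the product. The bond changes are likewise common to both members. The peroxy chain of the peracid runs from C2 through O6 and O10 to H10, and O10 is the oxygen that passes to the alkene. C5-O10 and C3-O10 form, H10-O1 forms, and O10-H10 and O10-O6 break. C5-C3 drops to a single bond. At the acid carbon, C2-O1 drops to a single bond and O6-C2 rises to a double bond. O1 thus ends as a hydroxyl oxygen carrying the former H10, and O6 as a carbonyl oxygen.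

The one group that differs stands on C2: a methyl group in the methyl member, whose peracid is peracetic acid, and a trifluoromethyl group in the trifluoromethyl member, whose peracid is trifluoroperacetic acid. C2 keeps its three neighbours. Two of them are O1, which gains a bond to the former H10, and O6, which loses its bond to O10.

The products are an epoxide, identical in both members, with a three-membered ring of two carbons and one oxygen fused to the six-membered ring, and a carboxylic acid: acetic acid in the methyl member, trifluoroacetic acid in the trifluoromethyl member.

Both levels are asked on one set of geometries, optimised at B3LYP-D3(BJ)/def2-SVP; for either member a barrier is the height above the separated molecules; all barriers here are electronic energies in the gas phase; which barrier is the lower is said only for gaps over 1.0 kcal/mol.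

At B3LYP-D3(BJ)/def2-SVP, the methyl member has a barrier of 18.1 kcal/mol and the trifluoromethyl member one of 14.9 kcal/mol: the two lie 3.2 kcal/mol apart, and the trifluoromethyl member has the lower barrier.

The barriers at B3LYP-D3(BJ)/def2-TZVP are 21.0 kcal/mol for the methyl member and 17.4 kcal/mol for the trifluoromethyl member: the two lie 3.6 kcal/mol apart, and the trifluoromethyl member has the lower barrier.

Between B3LYP-D3(BJ)/def2-SVP and B3LYP-D3(BJ)/def2-TZVP the two barriers move by +2.9 kcal/mol (the methyl member) and +2.5 kcal/mol (the trifluoromethyl member); the gap between the two, counted as the trifluoromethyl member's barrier less the methyl member's, changes from -3.2 kcal/mol to -3.6 kcal/mol, by 0.4 kcal/mol.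

For the 551 pairs counted in this class, which 404 reactions make up, the median size of a barrier's move is 1.8 kcal/mol, that of a gap's move 0.5 kcal/mol; 1.0 kcal/mol or less holds for eight of ten gaps; of the 390 pairs whose gap is called at B3LYP-D3(BJ)/def2-SVP, the order is kept at B3LYP-D3(BJ)/def2-TZVP by 355, turned round by none and too close to call for 35; the count holds this pair too.

With a further pair of the class in view, carry the gap over from B3LYP-D3(BJ)/def2-SVP to B3LYP-D3(BJ)/def2-TZVP unchanged and allow 1.0 kcal/mol, which covers eight cases of ten; against a gap's 0.5 kcal/mol, a barrier's own median move is 1.8 kcal/mol: twice as much or more; these numbers are on the change of level alone, not on how true either level is.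

With 0.4 kcal/mol, the move of this pair's gap lies within the 1.0 kcal/mol that eight of ten keep; the pair's order holds: the trifluoromethyl member has the lower barrier at B3LYP-D3(BJ)/def2-SVP and at B3LYP-D3(BJ)/def2-TZVP.

How often such an estimate holds was counted on some computed cases of the class; for further cases it may hold less often.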